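I read the drawing before anything else. The reactant is `C[C:1]([C:5](=O)[CH:2](C(N)=O)[CH3:7])=[CH2:6]`. C5 is a ketone carbon. On one side it is bonded to C1, which bears a methyl group and the terminal methylene C6. On the other side it is bonded to C2, which bears the primary amide group and the methyl carbon C7. H7 sits on C7.

Now the products, `NC(=O)[CH:2]=[CH2:7]` and `C[C:1](=[C:5]=O)[CH3:6]`. I list the changes. C6-H7 forms. H7-C7 breaks. C5-C2 breaks. C2-C7 rises to a double bond. C1-C5 rises to a double bond. C6-C1 drops to a single bond. The reacting atoms C6, C1, C5, C2, C7 and H7 make a ring of six atoms at the transition state.

What would one say from the structures alone? The forecaster reasoned that moving a hydrogen from carbon to carbon is costly and that a cumulene product should push the barrier up further. It thought that the bond from C5 to C2, the carbon between the two carbonyl groups, is weak, so the cost should be eased somewhat. The forecaster expected charge growing on C2 to be steadied by the amide group and acylium character on C5 by the oxygen. It reasoned that the carbon-carbon cleavage is polarisable and should be clearly stretched. The forecaster expected the hydrogen near the middle between its two carbons, leaning toward C6. It concluded that a carbon-carbon bond so stretched should have given up enough bond order to stand further along than the new bond to hydrogen.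

The RGD1 data set gives the saddle point and the energies: electronic energies at B3LYP-D3/TZVP in the gas phase, each side as the set optimised it, each molecule on its own. Ours, on the set's geometries, are the bond orders (Wiberg, IAO basis) and the IAO charges, at B3LYP-D3(BJ)/def2-SVP. The set assigned the saddle point to this reaction with a trained classifier, and it reports no path followed from it at a DFT level.

I take the geometry of the ring. The saddle point shows lengths of 1.37 Å for C6-H7 and 1.35 Å for H7-C7 and 2.28 Å for C5-C2 at the transition state. For the new bond to hydrogen, the forecast of 1.36 Å for C6-H7 was 0.01 Å too short, which counts as a hit. The forecast of 2.10 Å for C5-C2 was 0.18 Å too short.

How far has each bond come? On the two bonds to H7: at the transition state, H7-C7 and C6-H7 are about equally far along. In shares, C6-H7 has made 47% of its change in bond order at the transition state, and H7-C7 has made 51% of its change in bond order. For the carbon-carbon bond, C5-C2 has made 67% of its change in bond order. Setting cleavage beside hydrogen capture: the blind forecast that C5-C2 would be further along than C6-H7 at the transition state has the numbers leaning in its favour: they put C5-C2 ahead, though not by enough on every measure for a firm call.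

Where does the saddle point stand between the two sides? This is a central transition state.

Now the energies. The calculation finds a barrier above the reactant that comes to 60.2 kcal/mol. As to that height, the blind forecast of 60.0 kcal/mol for the barrier was 0.2 kcal/mol too low, which counts as a hit. Comparing the two sides yields a 29.8 kcal/mol reaction energy. The way back has a reverse barrier above the separate products that comes to 30.4 kcal/mol.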